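`CC(C)(C)[CH:1]=[C:3]=O.CC(Cl)=[C:7]=[O:4]`

Two bonds have to be made: C1-C7 forms and C3-O4 forms, while C1-C3 drops to a single bond and C7-O4 drops to a single bond. These atoms belong to two molecules, and each molecule is drawn with two consecutive double bonds. tert-Butylketene, `CC(C)(C)[CH:1]=[C:3]=O`, supplies C1 and C3. C1 is its substituted end, carrying one hydrogen and the tert-butyl group, and C3, doubly bonded to C1, carries the ketene's own oxygen. Methylchloroketene, `CC(Cl)=[C:7]=[O:4]`, supplies C7 and O4. C7 is doubly bonded to O4 on one side and, on the other, to an unlabelled carbon that bears the methyl group and the chlorine atom. Neither reactant has a stereocentre, and every atom of both reactants appears in the product.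

The product `C/C(Cl)=C1/OC(=O)[C@@H]1C(C)(C)C` contains one four-membered ring, made of three carbons and one oxygen. With its labels it reads `C/C(Cl)=[C:7]1\[C@@H:1](C(C)(C)C)[C:3](=O)[O:4]1`. Going round the ring from C7, the atoms are C1, C3 and O4, and O4 is bonded back to C7. C1 is now a ring carbon with four single bonds: it keeps its hydrogen and the tert-butyl group, and it is the one stereocentre of the product, drawn with a defined configuration. C3 keeps the oxygen it brought, as a carbonyl group, and stands between C1 and O4, which makes the ring a cyclic ester. O4 is the ring oxygen. C7 lies in the ring and keeps its double bond to the unlabelled carbon, which stands outside the ring. That carbon still bears the methyl group and the chlorine atom, and this double bond is drawn with a defined geometry. The tert-butyl group therefore sits directly on the ring, and the methyl group and chlorine atom sit one atom outside it.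

A card of this reaction's class is counted over 30 reactions that we have computed ourselves, each with a path that joins its two ends; each is, as drawn, a [2+2] cycloaddition of two ketenes to a 4-alkylidene beta-lactone (the diketene type); all of them pair ketene or a monosubstituted ketene with a disubstituted ketene, and have 11 to 14 non-hydrogen atoms in all. The level is ωB97M-V/def2-TZVP//B3LYP-D3(BJ)/def2-SVP in the gas phase, the energies are electronic, and a barrier counts from the separated molecules. From 10.9 kcal/mol to 21.1 kcal/mol run the middle eight tenths of the card's barriers; the median of all is 16.6 kcal/mol. Tried on its own members, each left out in turn, the median of the others misses the calculated barrier by 3.7 kcal/mol on the mean; 33% of these estimates lie within two kcal/mol. Left out in its turn, this reaction is given 16.6 kcal/mol. Calculated, the barrier is 19.6 kcal/mol. Against the card's middle eight tenths this barrier lies inside the span. At 3.0 kcal/mol too low, the estimate's miss is smaller than the card's mean error of 3.7 kcal/mol. At the saddle point, for C1-C7 eight of ten of the card's reactions have 1.65 Å to 2.11 Å, the card estimates 1.90 Å, and the calculation gives 1.95 Å; for C3-O4 eight of ten of the card's reactions have 2.09 Å to 2.48 Å, the card estimates 2.41 Å, and the calculation gives 2.19 Å. The saddle point is early, judged by how far the bond changes have come.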